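At the reactant end of the path stand the two partners on the left of this scheme: `C=CC[N:8]=[N+:7]=[N-:6].FC(F)[C:9]#[CH:4]>>C=CC[n:8]1[n:7][n:6][cH:4][c:9]1C(F)F`. As drawn, from left to right, this step is a 1,3-dipolar cycloaddition of an azide to an alkyne. The molecule `C=CC[N:8]=[N+:7]=[N-:6]` holds an open chain of three nitrogens, N8, N7 and N6, with a formal positive charge on N7 and a formal negative charge on N6. N8 carries the carbon chain, and that chain ends in an alkene, which stands unchanged on the right of the scheme. N6 is the bare terminus of the nitrogen chain. The other partner, `[CH:4]#[C:9]C(F)F`, has a carbon-carbon triple bond between C9 and C4. C9 bears the difluoromethyl group, and C4 bears one hydrogen.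

Two bonds form, N8-C9 and N6-C4, and none is drawn as breaking. The drawing fixes which end meets which: the nitrogen that bears carbon joins the carbon that bears the difluoromethyl group, and the bare terminal nitrogen joins the carbon that bears hydrogen. The molecule on the right holds a five-membered ring. Its members are N8, N7, N6, C4 and C9. N7 gains no new partner and stays between N8 and N6, and C4 keeps its hydrogen.

Two conventions apply from here on. Read every energy as electronic energy at B3LYP-D3(BJ)/def2-SVP in the gas phase unless the sentence names something else, and every barrier as measured from the complex of the two partners. By bond order is meant the Wiberg bond order in the IAO basis.

How far apart do N8 and C9 stand, and N6 and C4, near the start of the stretch in which the bonds change, and at what energy? In the calculation, 1% of the way along the stretch of the path in which the bonds change the electronic energy at B3LYP-D3(BJ)/def2-SVP in the gas phase lies 8.9 kcal/mol above the complex of the two partners; N8-C9 measures 2.45 Å (bond order 0.07), N6-C4 measures 2.56 Å (0.07).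

Where does the transition state lie? On the computed path, 32% of the stretch of the path in which the bonds change lies before the transition state. How high is it? The calculation finds a barrier in electronic energy above the complex of the two partners at B3LYP-D3(BJ)/def2-SVP in the gas phase that comes to 15.2 kcal/mol. Beside it stands a barrier in electronic energy above the complex of the two partners at ωB97M-V/def2-TZVP//B3LYP-D3(BJ)/def2-SVP in the gas phase that comes to 20.2 kcal/mol. How far have the bond changes come at the transition state? For this path, judged by how far the bond changes have come at the transition state, 22% on average (under 40% early, over 60% late), the transition state is early; the per cent of the stretch says where it lies on the way, which is another measure. The path runs in one stage.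

What has become of N8-C9 and N6-C4 on the far side of the transition state? Along the computed path, 77% of the way along the stretch of the path in which the bonds change the electronic energy at B3LYP-D3(BJ)/def2-SVP in the gas phase lies 25.6 kcal/mol below the complex of the two partners; N8-C9 measures 1.70 Å (bond order 0.90), N6-C4 measures 1.63 Å (1.01). At 77% of that stretch the path is not yet at its end: the energy there lies 48.2 kcal/mol above the minimum at the product end of the path. The step carries a -73.8 kcal/mol reaction energy in electronic energy between the minima at the two ends of the path at B3LYP-D3(BJ)/def2-SVP in the gas phase.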